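How high is the barrier of this step, and how far does the number differ from one level of theory to another?

Let us begin with the ring of atoms in which the bonds change, and to find those atoms we read the reaction as drawn: `Clc1ccccc1[N:4]=[N+:3]=[N-:2].C/[CH:7]=[CH:9]\C=O>>C[C@@H:7]1[N:4](c2ccccc2Cl)[N:3]=[N:2][C@@H:9]1C=O`. On the left stands a chain of three nitrogens, N4, N3 and N2, with the chlorine-bearing benzene ring on N4. Beside it stands an alkene whose carbon C7 carries a methyl group and whose carbon C9 carries a carbonyl group. Two bonds form, N4-C7 and N2-C9. C7-C9 drops to a single bond. N4-N3 drops to a single bond as well. As drawn, from left to right, this step is a 1,3-dipolar cycloaddition of an azide to an alkene.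

At the saddle point the reacting atoms N2, N3, N4, C7 and C9 form a ring of five atoms. This transition state is s-cis: the oxygen of the carbonyl group on C9 lies on the same side of its bond to C9 as the double bond C7-C9. The saddle point and the minima on both sides were optimised at B3LYP-D3(BJ)/def2-SVP, and every other level below is a single point on those geometries.

Two questions are open. How high does the saddle point stand, and where does the product lie? Here the level is B3LYP-D3(BJ)/def2-SVP in the gas phase, energies are told in electronic energy and a barrier is measured from the separated molecules, save where something else is named. The climb to this ring comes out as a 9.4 kcal/mol barrier in electronic energy above the separated molecules at B3LYP-D3(BJ)/def2-SVP in the gas phase. Closing the ring and relaxing the product brings a -24.0 kcal/mol reaction energy in electronic energy between the separate, relaxed molecules of the two sides at B3LYP-D3(BJ)/def2-SVP in the gas phase.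

Now keep the structures untouched and ask the third question: what does each other level give for them? Take the two levels with another basis set to begin with. The first of these assigns the saddle point a 17.3 kcal/mol barrier in electronic energy above the separated molecules at B3LYP/6-31G(d)//B3LYP-D3(BJ)/def2-SVP in the gas phase. For the whole step it has a -17.8 kcal/mol reaction energy in electronic energy between the separate, relaxed molecules of the two sides at B3LYP/6-31G(d)//B3LYP-D3(BJ)/def2-SVP in the gas phase. For this saddle point, set against B3LYP-D3(BJ)/def2-SVP, B3LYP/6-31G(d)//B3LYP-D3(BJ)/def2-SVP raises the barrier, counted from the separated molecules, by 7.9 kcal/mol; both barriers are in electronic energy in the gas phase.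

The second of the pair carries the dispersion term, and it assigns an 8.0 kcal/mol barrier in electronic energy above the separated molecules at B3LYP-D3(BJ)/6-31G(d)//B3LYP-D3(BJ)/def2-SVP in the gas phase. Its figure for the whole step is a -26.0 kcal/mol reaction energy in electronic energy between the separate, relaxed molecules of the two sides at B3LYP-D3(BJ)/6-31G(d)//B3LYP-D3(BJ)/def2-SVP in the gas phase. For this step, set against B3LYP-D3(BJ)/def2-SVP, B3LYP-D3(BJ)/6-31G(d)//B3LYP-D3(BJ)/def2-SVP lowers the barrier, counted from the separated molecules, by 1.4 kcal/mol; both barriers are in electronic energy in the gas phase.

What about another functional on the original basis set? One such level gives the ring a 9.2 kcal/mol barrier in electronic energy above the separated molecules at PBE0-D3(BJ)/def2-SVP//B3LYP-D3(BJ)/def2-SVP in the gas phase. Reactants and product stand apart there by a -31.7 kcal/mol reaction energy in electronic energy between the separate, relaxed molecules of the two sides at PBE0-D3(BJ)/def2-SVP//B3LYP-D3(BJ)/def2-SVP in the gas phase. On these geometries, set against B3LYP-D3(BJ)/def2-SVP, PBE0-D3(BJ)/def2-SVP//B3LYP-D3(BJ)/def2-SVP moves the barrier, counted from the separated molecules, by 0.2 kcal/mol: the two values count as about the same; both barriers are in electronic energy in the gas phase.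

One level remains, again on the original basis set. It gives the saddle point a 13.1 kcal/mol barrier in electronic energy above the separated molecules at ωB97X-D/def2-SVP//B3LYP-D3(BJ)/def2-SVP in the gas phase. The whole step comes there with a -32.0 kcal/mol reaction energy in electronic energy between the separate, relaxed molecules of the two sides at ωB97X-D/def2-SVP//B3LYP-D3(BJ)/def2-SVP in the gas phase. For this last saddle-point energy, set against B3LYP-D3(BJ)/def2-SVP, ωB97X-D/def2-SVP//B3LYP-D3(BJ)/def2-SVP raises the barrier, counted from the separated molecules, by 3.7 kcal/mol; both barriers are in electronic energy in the gas phase.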